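Look at the two structures with me, the way the forecaster did. The forecaster thought at once of a ring closure in which both new bonds are made in a single event. Before we follow that thought, let us name things: partner A is `[N-:6]=[N+:3]=[N:1]c1ccc(F)cc1`, which bears N1, N3 and N6, and partner B is `[CH2:5]=[C:8](C)C`, which bears C5 and C8. In the product, `CC1(C)CN(c2ccc(F)cc2)N=N1`, you can count a ring of five atoms, and the whole change is written `Fc1ccc([N:1]=[N+:3]=[N-:6])cc1.C[C:8](C)=[CH2:5]>>C[C:8]1(C)[N:6]=[N:3][N:1](c2ccc(F)cc2)[CH2:5]1`. N1 carries the fluorophenyl group and N6 is the free end of the three-nitrogen chain. C5 is the methylene end of the alkene, and C8 carries the two methyl groups.

What did the forecaster make of the two ends? The forecaster reasoned that the alkene would act as the electron donor toward the three-nitrogen chain. It reasoned that the two methyl groups would make the approach to C8 the harder one. The bond to the open methylene end was therefore expected to be the shorter of the two at the saddle point, and the bond to the carbon with the methyl groups was expected to stay longer. On the height of the climb, the forecaster argued that additions of this kind to plain alkenes should not be quick, and that the fluorine on the ring would change the matter only slightly. And where on the path would the saddle point lie? The forecaster reasoned that both new bonds would still be long there and that the closed ring should be a stable one, so the saddle point was expected to come early.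

Now to the calculation, beginning with geometry. At the saddle point the reacting atoms form a ring of five atoms, and the optimised structure has N1-C5 measuring 2.18 Å at the transition state. On this distance, the forecast of 2.12 Å for N1-C5 is 0.06 Å shorter than the calculated value and counts as a hit. What about the other contact? The same structure shows N6-C8 measuring 2.14 Å. The forecast of 2.40 Å for N6-C8 is 0.26 Å longer than the calculated value. If you set the two side by side, N1-C5 at the transition state, 2.18 Å, is longer than N6-C8, 2.14 Å.

How far have the bonds come? You need a convention here: the bond orders are of Wiberg's kind, in the IAO basis and the charges are IAO charges, at B3LYP-D3(BJ)/def2-SVP. By that count, N1-C5 stands at 32% of its change in bond order at the transition state, and N6-C8 stands at 36% of its change in bond order. For the pair, the two forming bonds have made 34% of their change in bond order on average. As to the place of the saddle point on the path, the blind forecast that the transition state would be early holds: the transition state is early.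

You may also ask which way charge moves between the two molecules. In the calculation, partner B has given up 0.10 e of charge at the transition state.

That leaves the energy, and again a convention comes before the number: barriers are counted from the separated molecules; unless something else is named they are given in electronic energy, in the gas phase, at ωB97M-V/def2-TZVP//B3LYP-D3(BJ)/def2-SVP. How high is the climb? The computed path passes over a 21.4 kcal/mol barrier in electronic energy above the separated molecules at ωB97M-V/def2-TZVP//B3LYP-D3(BJ)/def2-SVP in the gas phase. Against that figure, the blind forecast of 23.0 kcal/mol for the barrier in electronic energy above the separated molecules at ωB97M-V/def2-TZVP//B3LYP-D3(BJ)/def2-SVP in the gas phase lies 1.6 kcal/mol over the calculated value and counts as a hit.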